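Start with what sits around the reacting atoms. In `C[CH:1]=[O:3]` the carbonyl carbon C1 carries a methyl group and one hydrogen, and it is double-bonded to O3. In `C[CH2:6][CH2:9]N` C9 carries the amino group and the hydrogen H9, and its neighbour C6 carries a methyl group and the hydrogen H6. The amine nitrogen itself takes no part in the bond changes; it is a substituent on C9.

The products tell what has to happen. `C[CH2:1][OH:3]` has taken up two hydrogens across the carbonyl group, and `C/[CH:6]=[CH:9]\N` has given them up from two neighbouring carbons. The C1-H9 bond forms and the H9-C9 bond breaks. The O3-H6 bond forms and the H6-C6 bond breaks. C9-C6 rises to a double bond, and C1-O3 drops to a single bond. Counting round the reacting atoms, C1, O3, H6, C6, C9 and H9, gives a ring of six atoms at the saddle point, so both hydrogens pass across in the same step.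

For a chemist reading such a result the practical questions are plain ones. How high is the climb for moving two hydrogens from an alkyl chain to an aldehyde? How does that number move when the same structures are scored with another functional and another basis set? The saddle point and the minima on both sides were optimised at B3LYP-D3(BJ)/def2-SVP, and each other level is a single point on those geometries.

A word on the bookkeeping comes before any energy: unless something else is named, an energy here is an electronic energy at B3LYP-D3(BJ)/def2-SVP in the gas phase, and a barrier is counted from the separated molecules.

With that settled, the barriers can be taken level by level: on the geometries optimised at B3LYP-D3(BJ)/def2-SVP, the saddle point's and those of the minima on both sides, the barrier in electronic energy above the separated molecules in the gas phase comes to 39.9 kcal/mol at B3LYP/def2-SVP, 44.3 kcal/mol at M06-2X/def2-TZVP, 45.1 kcal/mol at ωB97M-V/def2-TZVP and 34.5 kcal/mol at B3LYP-D3(BJ)/def2-SVP.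

Next comes the energy balance of the step. What does it cost to trade the aldehyde and the amine for the alcohol and the enamine? At the level of the geometries the calculation gives a reaction energy of 8.2 kcal/mol in electronic energy between the separate, relaxed molecules of the two sides at B3LYP-D3(BJ)/def2-SVP in the gas phase. With the dispersion term left out it gives a reaction energy of 7.9 kcal/mol in electronic energy between the separate, relaxed molecules of the two sides at B3LYP/def2-SVP//B3LYP-D3(BJ)/def2-SVP in the gas phase. The next functional gives a reaction energy of 6.2 kcal/mol in electronic energy between the separate, relaxed molecules of the two sides at M06-2X/def2-TZVP//B3LYP-D3(BJ)/def2-SVP in the gas phase. The last one gives a reaction energy of 8.2 kcal/mol in electronic energy between the separate, relaxed molecules of the two sides at ωB97M-V/def2-TZVP//B3LYP-D3(BJ)/def2-SVP in the gas phase.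

Now the shifts in the barrier against the level of the geometries, in the same order of levels. According to the calculation, going from B3LYP-D3(BJ)/def2-SVP to B3LYP/def2-SVP//B3LYP-D3(BJ)/def2-SVP, in electronic energy in the gas phase, raises the barrier, counted from the separated molecules, by 5.4 kcal/mol. For the second functional, going from B3LYP-D3(BJ)/def2-SVP to M06-2X/def2-TZVP//B3LYP-D3(BJ)/def2-SVP, in electronic energy in the gas phase, raises the barrier, counted from the separated molecules, by 9.7 kcal/mol. For the third, going from B3LYP-D3(BJ)/def2-SVP to ωB97M-V/def2-TZVP//B3LYP-D3(BJ)/def2-SVP, in electronic energy in the gas phase, raises the barrier, counted from the separated molecules, by 10.6 kcal/mol.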